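Student: How much does the barrier of this step depend on the level of theory?

Tutor: Take the two bonds that have to be made in `C[C:9](=[O:6])[CH:10]=[C:5]=[O:4].Brc1ccc([C:2]#[CH:3])cc1>>C[c:9]1[o:6][cH:3][c:2](-c2ccc(Br)cc2)[c:5](=[O:4])[cH:10]1`: O6-C3 and C5-C2. No bond breaks outright. Around them the drawn bonds rearrange: C9-C10 rises to a double bond, O6-C9 and C10-C5 each drop to a single bond, and the triple bond C3-C2 becomes a double bond. The two new bonds close a ring of six atoms, O6, C3, C2, C5, C10 and C9, with the methyl group on C9, the bromophenyl group on C2 and the oxygen O4 on C5. The step drawn here, read from left to right, is a [4+2] cycloaddition of an alpha-oxoketene with an alkyne to a 4H-pyran-4-one.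

The saddle point of this step and the minima on both sides were optimised at B3LYP-D3(BJ)/def2-SVP, and every other level here is a single point on those geometries. Two things are open. What does each other level do to the barrier, and in which direction? And what height does the barrier have at each level?

For what comes next, energies are given in electronic energy at B3LYP-D3(BJ)/def2-SVP in the gas phase, unless something else is named, and a barrier is counted from the separated molecules. Begin with the level that keeps the functional of the geometry and changes the basis set. Set against B3LYP-D3(BJ)/def2-SVP, B3LYP-D3(BJ)/def2-TZVP//B3LYP-D3(BJ)/def2-SVP raises the barrier, counted from the separated molecules, by 4.0 kcal/mol, both in electronic energy in the gas phase. Now stay with the basis set of the geometry and change the functional, which gives a pair of levels. Set against B3LYP-D3(BJ)/def2-SVP, PBE0-D3(BJ)/def2-SVP//B3LYP-D3(BJ)/def2-SVP moves the barrier, counted from the separated molecules, by 0.5 kcal/mol, which counts as about the same, both in electronic energy in the gas phase. For the other of this pair, set against B3LYP-D3(BJ)/def2-SVP, ωB97X-D/def2-SVP//B3LYP-D3(BJ)/def2-SVP raises the barrier, counted from the separated molecules, by 5.6 kcal/mol, both in electronic energy in the gas phase. Last comes a fourth functional, taken with two basis sets. For the one basis set, set against B3LYP-D3(BJ)/def2-SVP, M06-2X/6-31G(d)//B3LYP-D3(BJ)/def2-SVP raises the barrier, counted from the separated molecules, by 5.7 kcal/mol, both in electronic energy in the gas phase. For the other, set against B3LYP-D3(BJ)/def2-SVP, M06-2X/def2-TZVP//B3LYP-D3(BJ)/def2-SVP raises the barrier, counted from the separated molecules, by 9.6 kcal/mol, both in electronic energy in the gas phase.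

Now the heights, in the same order of levels, with the reference level at the head. The step has a barrier in electronic energy above the separated molecules at B3LYP-D3(BJ)/def2-SVP in the gas phase that comes to 16.9 kcal/mol. The basis-set partner of that reference gives the step a barrier in electronic energy above the separated molecules at B3LYP-D3(BJ)/def2-TZVP//B3LYP-D3(BJ)/def2-SVP in the gas phase that comes to 20.9 kcal/mol. The pair that shares the basis set of the geometry comes next. One of them assigns the step a barrier in electronic energy above the separated molecules at PBE0-D3(BJ)/def2-SVP//B3LYP-D3(BJ)/def2-SVP in the gas phase that comes to 16.4 kcal/mol. The other assigns it a barrier in electronic energy above the separated molecules at ωB97X-D/def2-SVP//B3LYP-D3(BJ)/def2-SVP in the gas phase that comes to 22.5 kcal/mol. The fourth functional brings a barrier in electronic energy above the separated molecules at M06-2X/6-31G(d)//B3LYP-D3(BJ)/def2-SVP in the gas phase that comes to 22.6 kcal/mol with one basis set. With the other basis set, the calculation finds a barrier in electronic energy above the separated molecules at M06-2X/def2-TZVP//B3LYP-D3(BJ)/def2-SVP in the gas phase that comes to 26.5 kcal/mol.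

What about the far end of the path, the separated product set against the separated reactants? Take the levels once more in the same order. The reference level has a reaction energy in electronic energy between the separate, relaxed molecules of the two sides at B3LYP-D3(BJ)/def2-SVP in the gas phase that comes to -62.3 kcal/mol. Its basis-set partner has a reaction energy in electronic energy between the separate, relaxed molecules of the two sides at B3LYP-D3(BJ)/def2-TZVP//B3LYP-D3(BJ)/def2-SVP in the gas phase that comes to -53.5 kcal/mol. One of the pair has a reaction energy in electronic energy between the separate, relaxed molecules of the two sides at PBE0-D3(BJ)/def2-SVP//B3LYP-D3(BJ)/def2-SVP in the gas phase that comes to -69.9 kcal/mol. The other has a reaction energy in electronic energy between the separate, relaxed molecules of the two sides at ωB97X-D/def2-SVP//B3LYP-D3(BJ)/def2-SVP in the gas phase that comes to -64.0 kcal/mol. The fourth functional has a reaction energy in electronic energy between the separate, relaxed molecules of the two sides at M06-2X/6-31G(d)//B3LYP-D3(BJ)/def2-SVP in the gas phase that comes to -63.4 kcal/mol with one basis set. With the other, the step comes out with a reaction energy in electronic energy between the separate, relaxed molecules of the two sides at M06-2X/def2-TZVP//B3LYP-D3(BJ)/def2-SVP in the gas phase that comes to -55.6 kcal/mol.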